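`[CH:8]#[N+:9][S-:1].C[C:5](C)=[CH:4]c1cccc(Cl)c1>>C[C:5]1(C)[S:1][N:9]=[CH:8][C@H:4]1c1cccc(Cl)c1`

`[CH:8]#[N+:9][S-:1].C[C:5](C)=[CH:4]c1c(F)c(F)c(F)c(F)c1F>>C[C:5]1(C)[S:1][N:9]=[CH:8][C@@H:4]1c1c(F)c(F)c(F)c(F)c1F`

Taken from left to right as drawn, each of the two reactions is a 1,3-dipolar cycloaddition of a nitrile sulfide to an alkene.

The nitrile sulfide is the same molecule in the 3-chlorophenyl member and in the pentafluorophenyl member: a three-atom chain of C8, N9 and S1, with a triple bond between C8 and N9, a hydrogen on C8, a formal plus charge on N9 and a formal minus charge on S1. Its partner on the left-hand side is in each case an alkene with a double bond between C4 and C5; C5 carries two methyl groups, and C4 carries a hydrogen and an aryl ring. The right-hand side of each reaction is one molecule built on a five-membered ring. That ring runs from S1 to N9, on to C8, C4 and C5, and back to S1. Two bonds are new: C8-C4 forms and S1-C5 forms. No bond is gone altogether. C4-C5 drops to a single bond, C8-N9 is drawn as a double bond on the right-hand side, and the formal charges on N9 and S1 are gone. One group is changed from one member to the other: the aryl ring on C4. In the 3-chlorophenyl member it bears one chlorine, at the meta position relative to C4; in the pentafluorophenyl member it bears five fluorines, one on each ring carbon that is free. On both sides of each reaction this ring sits directly on C4, an atom whose bonds change. The chlorine and the fluorines stand on carbons of the aryl ring, so none of them is bonded to C4 or C5.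

Either member's reaction energy is a difference between the separate, relaxed molecules of the two sides: right-hand side less left-hand side; only the level changes; the reaction energies stay electronic and in the gas phase; the same structures, those optimised at B3LYP-D3(BJ)/def2-SVP, are used at both levels; which member has the lower, that is the more negative, reaction energy is said only for differences above 1.0 kcal/mol.

The 3-chlorophenyl member's reaction energy at B3LYP-D3(BJ)/def2-SVP amounts to -44.1 kcal/mol, the pentafluorophenyl member's to -43.1 kcal/mol: a difference of 1.0 kcal/mol, too close to call.

The reaction energies at B3LYP-D3(BJ)/def2-TZVP are -40.8 kcal/mol (the 3-chlorophenyl member) and -38.8 kcal/mol (the pentafluorophenyl member), so that the 3-chlorophenyl member lies 2.0 kcal/mol lower.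

Run the pentafluorophenyl member's reaction forwards and the 3-chlorophenyl member's backwards, on paper: the energy of that exchange is the pentafluorophenyl member's reaction energy less the 3-chlorophenyl member's.

On going from B3LYP-D3(BJ)/def2-SVP to B3LYP-D3(BJ)/def2-TZVP the reaction energy of the 3-chlorophenyl member shifts by +3.3 kcal/mol, the one of the pentafluorophenyl member by +4.3 kcal/mol: the difference goes from +1.0 kcal/mol to +2.0 kcal/mol, a change of 1.0 kcal/mol.

The count for this class covers 1,131 pairs built from 621 reactions: a reaction energy shifts by 3.6 kcal/mol in the median, a difference by 0.5 kcal/mol (sizes only); eight in ten differences change by 1.1 kcal/mol at most; a lower member is named at B3LYP-D3(BJ)/def2-SVP in 879 pairs; at B3LYP-D3(BJ)/def2-TZVP that member stays lower in 820, gives way in none, and the call is too close in 59; the pairs counted for the class include this pair.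

Given a further pair from this class, the difference at B3LYP-D3(BJ)/def2-SVP is kept as the estimate at B3LYP-D3(BJ)/def2-TZVP, with 1.1 kcal/mol either way covering eight cases out of ten; of the 879 ranked pairs the ranking survives in 820; a difference changes by 0.5 kcal/mol in the median, a reaction energy on its own shifts by 3.6 kcal/mol: at least twice as much; what is measured is the change of level, not the error of either level.

This pair: a change of 1.0 kcal/mol in the difference, within the 1.1 kcal/mol that covers eight pairs in ten; the call is too close at B3LYP-D3(BJ)/def2-SVP; at B3LYP-D3(BJ)/def2-TZVP the lower reaction energy belongs to the 3-chlorophenyl member.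

How often such an estimate holds was counted on some computed cases of the class; for further cases it may hold less often.

On the same geometries the more reliable ωB97M-V/def2-TZVP gives reaction energies of -51.6 kcal/mol for the 3-chlorophenyl member and -49.6 kcal/mol for the pentafluorophenyl member.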